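`C[S@@:9](=[O:3])[C:8](C)(CCC(F)(F)F)[CH3:6]>>C[S:9][OH:3].C[C:8](CCC(F)(F)F)=[CH2:6]`

`C[S@@:9](=[O:3])[C:8](C)(CCC=O)[CH3:6]>>C[S:9][OH:3].C[C:8](CCC=O)=[CH2:6]`

Each of the two reactions drawn here, read from left to right, is a sulfoxide syn elimination.

The single change between the two structures stands at the end of a carbon chain: the trifluoromethyl member ends in a trifluoromethyl group, the formyl member in a formyl group. Each reactant is a methyl sulfoxide whose sulfur, S9, carries a methyl group, the oxygen O3 and the tertiary carbon C8. C8 bears two methyl groups and the chain; one of these methyl groups is C6, and H6 is one of its hydrogens. In both reactions H6-O3 forms, H6-C6 breaks and C8-S9 breaks. C6-C8 rises to a double bond, and S9-O3 drops to a single bond. The changed group sits on none of the reacting atoms and next to none of them: two methylene groups separate it from C8. Each reaction gives two products. One is common to both members: methanesulfenic acid, in which S9 keeps its methyl group and O3 carries the former H6. The other is an alkene with C6 as its methylene end, and its C8 keeps the remaining methyl group and the chain with the changed group.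

The kind of energy and the medium stay the same throughout: electronic energy, in the gas phase; either member's barrier starts from the reactant at its lowest located minimum; one set of geometries, from B3LYP-D3(BJ)/def2-SVP, serves both levels; no lower barrier is named where the two lie within 1.0 kcal/mol.

At M06-2X/def2-TZVP the barrier is 33.1 kcal/mol for the trifluoromethyl member and 34.5 kcal/mol for the formyl member: the two lie 1.4 kcal/mol apart, and the trifluoromethyl member has the lower barrier.

The trifluoromethyl member's barrier stands at 34.5 kcal/mol and the formyl member's at 35.9 kcal/mol at ωB97M-V/def2-TZVP; the gap is 1.4 kcal/mol, and the lower barrier is the trifluoromethyl member's.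

Between M06-2X/def2-TZVP and ωB97M-V/def2-TZVP the two barriers move by +1.4 kcal/mol (the trifluoromethyl member) and +1.4 kcal/mol (the formyl member): taken as the formyl member's barrier less the trifluoromethyl member's, the gap is +1.4 kcal/mol before the change and after, the same to the tenth.

For the 71 pairs counted in this class, which 85 reactions make up, a gap moves by 0.2 kcal/mol in the median where a barrier moves by 1.5 kcal/mol (sizes alone), and by 0.4 kcal/mol or less in eight pairs of ten; 45 of the pairs have a gap that is called at M06-2X/def2-TZVP: at ωB97M-V/def2-TZVP the order is kept in 43 of these, turned round in none and too close to call in 2; this pair is among those counted.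

As for a further pair of this class, the gap at ωB97M-V/def2-TZVP is estimated as the gap at M06-2X/def2-TZVP, plus or minus 0.4 kcal/mol in eight cases of ten; against a gap's 0.2 kcal/mol, a barrier's own median move is 1.5 kcal/mol: twice as much or more; none of these numbers says how accurate either level is.

This pair's own move of the gap, 0.0 kcal/mol, lies within the 0.4 kcal/mol that covers eight cases of ten; the trifluoromethyl member has the lower barrier at M06-2X/def2-TZVP and at ωB97M-V/def2-TZVP alike: the order holds.

How often such an estimate holds was counted on some computed cases of the class; for further cases it may hold less often.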